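How high is the barrier of this step, and how far does the number differ from level to level?

Let us begin with the structures, because they already say a good deal: `O=C(C(F)(F)F)[c:9]1ccc[c:10]([O:6][CH2:4][CH:5]=[CH2:8])[cH:7]1>>O=C(C(F)(F)F)[C:9]1=CC=C[C:10](=[O:6])[C@H:7]1[CH2:8][CH:5]=[CH2:4]`. On the left, C10 of the benzene ring carries O6, and O6 carries the allyl chain. That chain starts at the methylene carbon C4, runs on to C5 and ends in the methylene end C8, with the double bond between C5 and C8. Next to C10 sits C7, a ring carbon with one hydrogen. C7 lies between C10 and C9, and C9 carries the trifluoroacetyl group.

Now compare the right-hand side. C7-C8 is a new bond and O6-C4 is lost. C10-O6 rises to a double bond, and C4-C5 rises to a double bond as well. C5-C8 drops to a single bond, C7-C10 drops to a single bond, and so does C9-C7. C7 now carries its hydrogen and the chain, and C10 is a ketone carbon.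

The step drawn here, read from left to right, is a Claisen-type [3,3]-sigmatropic rearrangement of an allyl vinyl or allyl aryl ether, sulfide or amine.

The saddle point and the minima on both sides were optimised at B3LYP-D3(BJ)/def2-SVP in the gas phase. At the saddle point, the six atoms O6, C4, C5, C8, C7 and C10 form a ring in the boat shape, and C9-C7 lies outside it. How high is this saddle point above the reactant? And what do two other levels, each a single point on those geometries, make of it?

Unless something else is named, barriers are counted from the reactant at its lowest located minimum and given in electronic energy, in the gas phase, at B3LYP-D3(BJ)/def2-SVP.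

Take the shifts in turn. Set against B3LYP-D3(BJ)/def2-SVP, M06-2X/def2-TZVP//B3LYP-D3(BJ)/def2-SVP raises the barrier, counted from the reactant at its lowest located minimum, by 8.4 kcal/mol; both barriers are in electronic energy in the gas phase. Turning to the second single point, set against B3LYP-D3(BJ)/def2-SVP, ωB97X-D/6-311+G(d,p)//B3LYP-D3(BJ)/def2-SVP raises the barrier, counted from the reactant at its lowest located minimum, by 5.2 kcal/mol; both barriers are in electronic energy in the gas phase.

As for the height of the saddle point itself, the barrier in electronic energy above the reactant at its lowest located minimum in the gas phase, always with the saddle point and the minima on both sides as optimised at B3LYP-D3(BJ)/def2-SVP, comes to 36.5 kcal/mol at B3LYP-D3(BJ)/def2-SVP, 44.9 kcal/mol at M06-2X/def2-TZVP and 41.7 kcal/mol at ωB97X-D/6-311+G(d,p).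

That leaves the other end of the path, the product with its ketone at C10. For the step as drawn, the calculation arrives at a reaction energy of 10.7 kcal/mol at B3LYP-D3(BJ)/def2-SVP in the gas phase, in electronic energy, between the reactant and the product, each at its lowest located minimum. The first single point brings a reaction energy of 12.6 kcal/mol at M06-2X/def2-TZVP//B3LYP-D3(BJ)/def2-SVP in the gas phase, in electronic energy, between the reactant and the product, each at its lowest located minimum. The second single point brings a reaction energy of 7.7 kcal/mol at ωB97X-D/6-311+G(d,p)//B3LYP-D3(BJ)/def2-SVP in the gas phase, in electronic energy, between the reactant and the product, each at its lowest located minimum.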